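For the step `N#C[C:2]1=[C:1](C#N)[C@@:7]2(c3ccccn3)[CH:6]=[CH:9][C@@H:8]1[CH2:10][CH2:11]2>>N#C[c:2]1[c:1](C#N)[c:7](-c2ccccn2)[cH:6][cH:9][cH:8]1.[CH2:10]=[CH2:11]`, how far along its path does the saddle point lie, and where does that place the step among the steps of its class? The bonds to be broken are C7-C11 and C8-C10; the bond to be made up is C10-C11, which rises to a double bond, and C7-C1, C7-C6, C2-C8 and C8-C9 gain double-bond character as C1-C2 and C9-C6 become ring bonds of a benzene ring. As drawn, from left to right, this step is a retro-Diels-Alder loss of an alkene from a bicyclooctadiene to an arene.

The reactant is a bicyclic molecule with C7 and C8 as its two bridgehead carbons. Three bridges of two atoms each run between these carbons: C1 and C2, C6 and C9, C10 and C11. The first two bridges are drawn with double bonds, C1-C2 and C9-C6, and the third is a saturated ethano bridge. The six atoms C7, C1, C2, C8, C9 and C6 make up the six-membered ring that becomes the benzene ring.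

The reacting atoms carry different groups. C7 is a quaternary carbon: beside C1, C6 and C11 it bears a pyridine ring, attached through the ring carbon next to the pyridine nitrogen. C8 bears a hydrogen in that position. C1 bears a cyano group and stands next to C7, and C2 bears a cyano group and stands next to C8. C6 and C9 carry one hydrogen each, and C10 and C11 are methylene carbons. So C7-C11 joins a methylene carbon to the carbon bearing the pyridine ring, and C8-C10 joins a methylene carbon to the carbon bearing a hydrogen.

Two molecules come out of the step. One is the benzene derivative, with cyano groups on the neighbouring carbons C1 and C2 and the pyridine ring on C7, so that the three substituted ring carbons stand in a row. The other is ethene, made of C10 and C11.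

A bond's progress is the share made of its change in Wiberg bond order from end to end of the path; the energies, electronic, in the gas phase, at B3LYP-D3(BJ)/def2-SVP, count from the minimum at the reactant end of the path. 27.4 kcal/mol up to the saddle point, -4.5 kcal/mol from end to end of the path. The saddle point has C7-C11 at 2.18 Å (bond order 0.42) and C8-C10 at 2.03 Å (bond order 0.50). There the two breaking bonds have come 51% of their way on the mean; in its class, 43 steps computed alike, the median is 50% and eight of ten lie between 49% and 50%: this step lies at the upper edge of that span, within a point of its end. Of these steps the half with a reaction energy of -10.3 kcal/mol or under has its saddle points at a median of 49%, the other half at 50%: within a point of each other: in this class the two halves do not part; this step is of the less downhill half. Beside two other classes computed alike, from the most downhill on, each with its median reaction energy and the median of how far the bonds have come at its saddle points: 223 steps of the kind a 1,3-dipolar cycloaddition of a nitrone to an alkyne: -43.3 kcal/mol, 31%; this step's own class, 43 steps: -10.3 kcal/mol, 50%; 32 steps of the kind a [2+2] cycloreversion of a cyclobutanone to a ketene and an alkene: +22.7 kcal/mol, 52%. Eight of ten or more of the steps of this step's class keep within one point of its median; allow for as much on a next step of the class. On the same geometries the more reliable ωB97M-V/def2-TZVP gives this step a barrier of 34.4 kcal/mol. For steps of this kind ωB97M-V/def2-TZVP puts the reaction energy about 5 kcal/mol higher than B3LYP-D3(BJ)/def2-SVP does, which would make it about 0 kcal/mol for this step. At ωB97M-V/def2-TZVP the median reaction energy for this step's class would be about -5 kcal/mol in place of -10.3 kcal/mol.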